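`CO[C@@:4]1(C2CC2)[CH:8]=[CH:5][C:1]1=O`

The bonds to be made and broken, C1-C4, C1-C5, C8-C4 and C5-C8, carry their atom labels in the reaction as drawn: `CO[C@@:4]1(C2CC2)[CH:8]=[CH:5][C:1]1=O>>CO/[C:4](C1CC1)=[CH:8]\[CH:5]=[C:1]=O`. The step drawn here, read from left to right, is an electrocyclic ring opening of a cyclobutenone to a vinylketene. The reactant is a four-membered ring of the carbons C1, C4, C8 and C5, with a ketone at C1. Within the ring, C1 is bonded to C4 and C5, and it bears the carbonyl oxygen. C4 is the saturated ring carbon: beyond its ring bonds to C1 and C8 it bears a methoxy group and a cyclopropyl group, and it is drawn as a stereocentre. C5 and C8 each bear one hydrogen and are joined by the ring's carbon-carbon double bond. Of the four ring bonds, C1-C4 is the one that joins the carbonyl carbon to the substituted carbon. C1-C4 breaks, and the ring is lost with it. No bond forms as drawn; the other three changes are changes of order between atoms that stay bonded. C5-C8 drops to a single bond. C1-C5 rises to a double bond. C8-C4 rises to a double bond. The product is an open chain with the new double bonds C8-C4 and C1-C5 on either side of the single bond C5-C8. C1 now bears C5 and the oxygen, with a carbon-oxygen double bond drawn on both sides of the reaction, and it is the central carbon of the ketene. C4 now bears the methoxy group, the cyclopropyl group and C8, and its stereocentre is gone. As drawn, the methoxy oxygen and C5 stand on the same side of the C8-C4 double bond. The geometries come from B3LYP-D3(BJ)/def2-SVP; the barriers, electronic energies in the gas phase, count from the reactant at its lowest located minimum. 0.0 kcal/mol: by so much this step's barrier moves from B3LYP/def2-SVP, 30.0 kcal/mol, to B3LYP-D3(BJ)/def2-SVP, 30.0 kcal/mol. The class's own record, 578 steps computed alike: a median move of -0.5 kcal/mol, eight of ten from -1.3 kcal/mol to +0.1 kcal/mol: this step lies inside that span. The class's median move, -0.5 kcal/mol, is small: what counts on a next step of this class computed alike is the allowance: the barrier at B3LYP/def2-SVP with the median added came within 0.8 kcal/mol of the barrier at B3LYP-D3(BJ)/def2-SVP in eight of ten or more of these steps. On this step itself 30.0 kcal/mol with the median added gives 29.5 kcal/mol, 0.5 kcal/mol from the 30.0 kcal/mol at B3LYP-D3(BJ)/def2-SVP: within that allowance.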